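`CC(C)[C@H]1Cc2o/c(=N\c3ccccc3)sc2[C:7](=[O:1])C1.[FeH2:8]<-1<-2(<-[C-]#[O+])<-[P](CC[NH:4]2CC[P:5]1(C)C)(C)C`

We begin with what stays put on both sides of the step: the isopropyl group, the six-membered carbon ring fused to a five-membered ring holding oxygen and sulfur, the phenylimine on that ring, and on iron the hydride H8a and the N4-H4 amine. Here is the step on our board:

`CC(C)[C@H]1Cc2o/c(=N\c3ccccc3)sc2[C:7](=[O:1])C1.[FeH2:8]<-1<-2(<-[C-]#[O+])<-[P](CC[NH:4]2CC[P:5]1(C)C)(C)C>>CC(C)[C@H]1Cc2o/c(=N\c3ccccc3)sc2[C@@H:7]([O-:1])C1.[FeH+:8]<-1<-2(<-[C-]#[O+])<-[P:5](C)(CC[NH:4]2CC[P]1(C)C)C`

What happens here is the shift of a hydride from a pincer complex of iron to a carbonyl group, as far as the ion pair. In the drawing C7-H8b forms, and Fe8-H8b breaks. Energies and geometries were produced by a neural network potential, OrbMol v2. The ligands on Fe8 at the start include carbon monoxide and an amine pincer with two dimethylphosphino arms. We also read H8a and H8b on Fe8 as hydrides, and O1 on C7 as the carbonyl oxygen. The two drawn molecules lie together as a single complex at the start. This is a single step of the cycle, from a complex treated as already formed. The complex was taken as a singlet throughout.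

The forecaster was given the drawing, the kind of step, the method and a note on the starting form, and no number. The forecaster took H8b for a strong hydride donor, reasoning that the two hydrides competed across the iron and polarized the Fe8-H8b bond, while the electron-rich phosphino arms and the amine gave back what the carbon monoxide withdrew. It counted on H4 to hydrogen-bond to O1 as C7 took H8b, and it let that contact carry most of the stabilization of the growing alkoxide. The transfer was outer-sphere, it noted, with no ligand having to leave and little reorganization needed. It judged C7 somewhat less electrophilic, mistakenly taking the ring oxygen, the sulfur and the imine all to donate into the carbonyl when only the ring oxygen is placed to do so, and it set aside the remote isopropyl group. Separating charge carried a penalty in the gas phase, it reasoned, yet the cation and alkoxide stayed in contact, and the iron cation gained from ending the opposition of the two hydrides. It settled on a mildly uphill step with a modest barrier and a slightly late saddle point, with H8b about midway.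

Now we put the calculated structures on the board, and we follow H8b first. At the top C7-H8b stands at 1.58 Å, and Fe8-H8b is 1.63 Å at the top. On C7-H8b at the saddle the forecaster gave 1.55 Å, which is 0.03 Å too short, and the guess of 1.70 Å for Fe8-H8b at the transition state was 0.07 Å too long. Then we turn to the amine and the carbonyl. N4-H4 is 1.03 Å at the top, and O1···H4 is 1.92 Å at the top. O1-C7 is 1.25 Å at the top. We finish this structure with the iron core. At the top Fe8-H8a measures 1.55 Å, and Fe8-N4 is 2.07 Å at the top. At the top Fe8-P5 comes to 2.20 Å.

Next we walk to the far side of the step. The step ends at an ion pair, in which O1 is held by H4 on N4. At the end H8b still bridges to Fe8, though no bond is drawn. Bond lengths at the start and the end are left out, as too few were checked.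

The energies go up last. OrbMol v2 approximates ωB97M-V/def2-TZVPD, and a small network trained at this level on similar steps corrected the electronic energies. Electronic energies include no zero-point energy, and a hydrogen moves in this step. The scale is gas-phase electronic energy, from the starting minimum. We write down a 6.7 kcal/mol barrier. The barrier counts from a single conformer and arrangement of the partners, and a lower one is not ruled out. The second minimum sits 3.6 kcal/mol above the first. The guess of 9.0 kcal/mol for the barrier proved 2.3 kcal/mol too high, and the forecast of 4.0 kcal/mol for end minus start ended up 0.4 kcal/mol too high.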